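Notes to self on this step, starting from the drawing. In `C[C:1](=[O:2])/[CH:9]=[CH:8]/C(F)(F)F` a methyl group stands on C1, and O2 is double-bonded to that same carbon. C1 is joined to C9, C9 is double-bonded to C8, and the trifluoromethyl group stands on C8. The four atoms O2, C1, C9 and C8 make an unbranched chain with a double bond at each end. In `CO/[CH:6]=[CH:7]\C` a methoxy group stands on C6 and a methyl group on C7, and these two carbons share the double bond. The whole step as drawn is `C[C:1](=[O:2])/[CH:9]=[CH:8]/C(F)(F)F.CO/[CH:6]=[CH:7]\C>>CO[C@H:6]1[O:2][C:1](C)=[CH:9][C@@H:8](C(F)(F)F)[C@H:7]1C`.

The step drawn here, read from left to right, is a hetero-Diels-Alder reaction of a heterodiene with an alkene.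

Reading the two sides against each other: two bonds form, C8-C7 and O2-C6. The product has a six-membered ring made of O2, C1, C9, C8, C7 and C6. In that ring C6 bears the methoxy group as well as O2, C7 bears the methyl group, and C8 bears the trifluoromethyl group. C1-O2 drops to a single bond, C8-C9 drops to a single bond, C7-C6 drops to a single bond, and C9-C1 rises to a double bond.

The saddle point and the minima on both sides were optimised at B3LYP-D3(BJ)/def2-SVP in the gas phase, and every other level here is a single point on those geometries. At the saddle point the reacting atoms form a ring of six atoms, and the arrangement is endo.

What is open? What does going from the geometry's own level to another level do to the barrier of this one saddle point? How high is that barrier at each level? And what does the reaction energy come to at each of them?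

Unless something else is named, barriers are counted from the separated molecules and given in electronic energy, in the gas phase, at B3LYP-D3(BJ)/def2-SVP. Shifts come ahead of the barriers. From B3LYP-D3(BJ)/def2-SVP to PBE0-D3(BJ)/def2-TZVP//B3LYP-D3(BJ)/def2-SVP the barrier, counted from the separated molecules, rises by 3.8 kcal/mol; both barriers are in electronic energy in the gas phase. Same geometries, next level: from B3LYP-D3(BJ)/def2-SVP to ωB97M-V/def2-TZVP//B3LYP-D3(BJ)/def2-SVP the barrier, counted from the separated molecules, rises by 8.3 kcal/mol; both barriers are in electronic energy in the gas phase.

Now the barriers themselves, in that order of levels, opening with the geometry's own. In the calculation, with the saddle point and the minima on both sides kept as optimised at B3LYP-D3(BJ)/def2-SVP, the barrier in electronic energy above the separated molecules in the gas phase comes to 7.1 kcal/mol at B3LYP-D3(BJ)/def2-SVP, 10.9 kcal/mol at PBE0-D3(BJ)/def2-TZVP and 15.4 kcal/mol at ωB97M-V/def2-TZVP.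

Now the two ends of the step. The calculation gives a -37.6 kcal/mol reaction energy at B3LYP-D3(BJ)/def2-SVP in the gas phase, in electronic energy, between the separate, relaxed molecules of the two sides. Next comes a -39.0 kcal/mol reaction energy at PBE0-D3(BJ)/def2-TZVP//B3LYP-D3(BJ)/def2-SVP in the gas phase, in electronic energy, between the separate, relaxed molecules of the two sides. The last entry in these notes is a -37.9 kcal/mol reaction energy at ωB97M-V/def2-TZVP//B3LYP-D3(BJ)/def2-SVP in the gas phase, in electronic energy, between the separate, relaxed molecules of the two sides.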